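Here is the step I am stuck on, `c1(C)ccc(-n2nc(c(CO/N=C/c3c(C)nn(-c4ccc(cc4)Cl)c3Sc3ccc(cc3)C)[c:7]2[Cl:5])C)cc1.c1c[n-:4]nc1>>c1n[n:4](cc1)-[c:7]1n(-c2ccc(cc2)C)nc(c1CO/N=C/c1c(Sc2ccc(C)cc2)n(nc1C)-c1ccc(cc1)Cl)C.[Cl-:5]`: how high is its barrier, and how long are the two changing bonds at the transition state?

The forecaster thought at once that the ring around C7 would be poor at holding charge. It reasoned that this pyrazole ring was fairly electron-rich, with nothing strongly withdrawing attached to it. As drawn, the step is an attack by an anionic nucleophile at an aromatic carbon that bears a halogen. Now read the drawing with me. The negative charge stands on N4 of the pyrazolide on the left and on Cl5 on the right. C7-N4 forms and C7-Cl5 breaks.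

Take the two anions next. The forecaster judged the pyrazolide to be a delocalized, weakly basic and rather tame nucleophile. It expected chloride to be a good leaving group. It also reasoned that the incoming anion would have to give up part of its hold on the large substrate. The tolyl group and the oxime ether arm beside C7 were expected to push the ring out of plane at some cost. The forecaster inferred a barrier from these points.

The same reasoning gave the two lengths. The forecaster argued that N4 would have to get close before chloride left, since the ring was poor at holding charge. It expected C7-N4 to be short at the saddle point, and it expected C7-Cl5 to be stretched past its normal length.

Three things are left to check, one height and two lengths. The origin of coordinates and energies is a neural network potential named OrbMol v2. Barriers start from the complex of both partners, as gas-phase free energy (298 K, 1 atm, low modes after Grimme).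

Take the height now. The computation finds a barrier that comes to 12.2 kcal/mol. The blind forecast of 28.0 kcal/mol for the barrier lay 15.8 kcal/mol too high. The step as a whole comes with a -32.8 kcal/mol reaction energy from one end of the path to the other, the products staying together as one complex. Only one starting arrangement and conformer of the partners was followed.

Before we look at the bonds, one definition: charges and Wiberg bond orders were taken from GFN2-xTB.

Turn to the new bond. The transition state carries a bond order of 0.35 for C7-N4 at the transition state. In the product there is C7-N4 measuring 1.40 Å in the path's last minimum, and the optimised saddle point shows C7-N4 at 1.99 Å at the saddle point. The guess of 1.85 Å for C7-N4 turned out 0.14 Å too short.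

Now the bond to chlorine, the one that breaks. The saddle point carries a bond order of 0.92 for C7-Cl5. On the reactant side there is C7-Cl5 measuring 1.70 Å at the reactant end, and the saddle point shows C7-Cl5 measuring 1.76 Å at the saddle. The guess of 2.15 Å for C7-Cl5 ended up 0.39 Å too long. The potential imitates ωB97M-V with def2-TZVPD. One shift fitted to DFT on steps of this kind lowered the energy of the saddle point by three tenths of a kcal/mol.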